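The question is which bonds change when a nitrile sulfide meets a vinyl ketone, and how high the barrier of that step is.

The nitrile sulfide `O=C[C:4]#[N+:1][S-:8]` carries a formyl group on C4, the carbon joined to N1 by a triple bond; N1 bears the formal positive charge and S8, at the end of the chain, the formal negative charge. The vinyl ketone `CC(C)(C)C(=O)[CH:7]=[CH2:2]` has an alkene with two different ends: C7 carries one hydrogen and the carbonyl of the ketone, whose other side is a tert-butyl group, while C2 is a plain methylene end. The chain thus offers two ends for bonding, C4 and S8, and the alkene offers C2 and C7.

The product as drawn is `CC(C)(C)C(=O)[C@@H:7]1[S:8][N:1]=[C:4](C=O)[CH2:2]1`. In it C4 is bonded to C2 and S8 to C7, so the formyl-bearing carbon has taken the methylene end and the sulfur has taken the carbon with the ketone. A five-membered ring closes, running S8, N1, C4, C2, C7 and back to S8. Two bonds form, C4-C2 and S8-C7, and none is drawn as breaking: C4-N1 drops to a double bond, C2-C7 drops to a single bond, and N1 stays joined to S8. Both formal charges are gone in the product. The formyl group and the ketone stand unchanged on the ring, on C4 and on C7, with C2 between them as a ring methylene. C7 keeps its hydrogen and is a stereocentre as drawn.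

Each number in a solvent rests on single points at the gas-phase geometries, in electronic energy at B3LYP-D3(BJ)/def2-SVP, and is set against the gas phase; the barrier is counted from the complex of the two partners; up to 0.5 kcal/mol counts as about the same. The calculation gives a barrier of 6.6 kcal/mol in the gas phase. With the conductor-like model, acetonitrile lowers the barrier by 1.3 kcal/mol; toluene lowers it by 0.7 kcal/mol. With SMD, acetonitrile lowers the barrier by 0.9 kcal/mol; toluene lowers it by 0.1 kcal/mol: the second counts as about the same as in the gas phase. The two continuum models part most for toluene: SMD gives a barrier 0.6 kcal/mol higher than the conductor-like model. By charge is meant the IAO charge. The labelled atoms are C4, N1 and S8 of the nitrile sulfide and C7 and C2 of the alkene as drawn: C4-C2 and S8-C7 form, C4-N1 drops to a double bond and C2-C7 drops to a single bond. Signs aside, the labelled atoms bear 0.11 e more charge at the transition state than at the reactant end of the path. In every 100 steps computed alike whose labelled atoms bear over 0.10 e more charge, signs aside, at the transition state, acetonitrile in the conductor-like model lowers the barrier in 64, raises it in 15 and leaves it about the same in 21: this step belongs to the 64 with the lower barrier; in SMD acetonitrile lowers this step's barrier.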